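The azomethine imine `[CH2:3]=[N+:8](C)[N-:1]C(C)=O` has a reacting chain of three atoms. N1 carries the acetyl group and a negative formal charge, the central N8 carries a methyl group and a positive formal charge, and C3 is an unsubstituted methylene end joined to N8 by a double bond as drawn. The alkene `[CH2:9]=[CH:2]C#N` has a double bond between C2 and C9: C2 bears the cyano group and one hydrogen, and C9 is a methylene end. Each end of the chain must take one alkene carbon, and two pairings are open. In one pairing C3-C9 and N1-C2 form, and the cyano-bearing carbon ends up at nitrogen, in `CC(=O)[N:1]1[C@@H:2](C#N)[CH2:9][CH2:3][N:8]1C`. In the other pairing C3-C2 and N1-C9 form, and the cyano-bearing carbon ends up at carbon, in `CC(=O)[N:1]1[CH2:9][C@H:2](C#N)[CH2:3][N:8]1C`. In both pairings C3-N8 drops to a single bond, and C2-C9 drops to a single bond. Either product holds a five-membered ring of two nitrogen and three carbon atoms. Each pairing can go through an exo or an endo transition state, and this gives four paths: the exo substituted carbon at nitrogen path, the exo substituted carbon at carbon path, the endo substituted carbon at nitrogen path and the endo substituted carbon at carbon path.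

The forecaster reasoned that C9 would be the more electrophilic end of the alkene and, mistakenly, that C3 would be the more nucleophilic end of the azomethine imine, whose nucleophilic end is in fact the terminal nitrogen N1. From that mistaken premise it reasoned that the main bonding interaction should pair C3 with C9 and leave N1 to close onto C2. The forecaster argued that this should also be the easier match, with the two methylene ends meeting each other and the cyano group lying next to nitrogen. The forecaster expected that both paths with the substituted carbon at nitrogen would have lower barriers than both paths with it at carbon. The forecaster expected that exo would lie below endo within each pairing, since an endo cyano group should meet mild repulsion near the acetyl carbonyl. Barriers are counted from the separated molecules; unless something else is named they are given in electronic energy, in the gas phase, at ωB97M-V/def2-TZVP//B3LYP-D3(BJ)/def2-SVP. The ranking of the four: the blind forecast that the barriers would rise in the order the exo substituted carbon at nitrogen path, the endo substituted carbon at nitrogen path, the exo substituted carbon at carbon path and the endo substituted carbon at carbon path does not hold: in rising order of the barrier in electronic energy above the separated molecules at ωB97M-V/def2-TZVP//B3LYP-D3(BJ)/def2-SVP in the gas phase: the endo substituted carbon at carbon path, 5.9 kcal/mol; the exo substituted carbon at carbon path, 7.1 kcal/mol; the endo substituted carbon at nitrogen path, 8.3 kcal/mol, and the exo substituted carbon at nitrogen path, 9.3 kcal/mol, about the same.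

By bond order is meant the Wiberg bond order in the IAO basis, by charge the IAO charge, at B3LYP-D3(BJ)/def2-SVP. The forming bonds come next. On the exo side the optimised structures have C3-C9 at 2.18 Å and N1-C2 at 2.39 Å at the transition state of the exo substituted carbon at nitrogen path, and C3-C2 at 2.41 Å and N1-C9 at 2.09 Å at the transition state of the exo substituted carbon at carbon path. The endo side has C3-C9 at 2.17 Å and N1-C2 at 2.39 Å at the transition state of the endo substituted carbon at nitrogen path, and C3-C2 at 2.39 Å and N1-C9 at 2.09 Å at the transition state of the endo substituted carbon at carbon path. The reacting atoms carry charge as well: the calculation places -0.31 e on N1 at the transition state of the exo substituted carbon at nitrogen path and -0.28 e on C9. The exo path with the other pairing has -0.28 e on N1 at the transition state of the exo substituted carbon at carbon path and -0.26 e on C2. C3 itself has -0.16 e on C3 at the transition state of the exo substituted carbon at nitrogen path, beside -0.14 e on C3 at the transition state of the exo substituted carbon at carbon path. The transition state is early in all four paths.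

Within the pairing that puts the substituted carbon at carbon, the two shapes can be set side by side: the endo substituted carbon at carbon path is favoured over the exo substituted carbon at carbon path, of the paths computed. The barrier in electronic energy above the separated molecules at ωB97M-V/def2-TZVP//B3LYP-D3(BJ)/def2-SVP in the gas phase of the exo substituted carbon at carbon path lies 1.2 kcal/mol above that of the endo substituted carbon at carbon path. Across the two pairings with the endo shape, the barrier in electronic energy above the separated molecules at ωB97M-V/def2-TZVP//B3LYP-D3(BJ)/def2-SVP in the gas phase of the endo substituted carbon at nitrogen path lies 2.4 kcal/mol above that of the endo substituted carbon at carbon path. Over all four paths, the calculation spans a range of 3.4 kcal/mol between the lowest and the highest value of the barrier in electronic energy above the separated molecules at ωB97M-V/def2-TZVP//B3LYP-D3(BJ)/def2-SVP in the gas phase in the series.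

For the overall step, in rising order of the reaction energy in electronic energy between the separate, relaxed molecules of the two sides at ωB97M-V/def2-TZVP//B3LYP-D3(BJ)/def2-SVP in the gas phase: the endo substituted carbon at carbon path, -48.4 kcal/mol, and the exo substituted carbon at carbon path, -48.4 kcal/mol, about the same; the endo substituted carbon at nitrogen path, -45.0 kcal/mol, and the exo substituted carbon at nitrogen path, -45.0 kcal/mol, about the same. Does the reaction energy go along with the barrier here?

Among the four paths, in every pair that differs in both, the lower barrier in electronic energy above the separated molecules at ωB97M-V/def2-TZVP//B3LYP-D3(BJ)/def2-SVP in the gas phase goes with the lower reaction energy between the separate, relaxed molecules of the two sides; in one further pair the barrier differs though the reaction energy does not.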